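When `N#CC[N:5]=[N+:4]=[N-:2]` meets `[CH:3]#[C:8]CCc1ccccc1`, which carbon of the triple bond ends up joined to the nitrogen that carries the cyanomethyl group? One molecule offers a chain of three nitrogens: N5 bears the cyanomethyl group, N4 stands in the middle and N2 is the terminal atom. The other offers two carbons: C8 bears the phenylethyl chain and C3 bears a hydrogen. Each end of the nitrogen chain takes one carbon, and a five-membered ring of three nitrogens and two carbons closes. The cyano group and the phenyl ring stay as drawn. Only the pairing can differ, and there are two pairings.

The path named substituted carbon at substituted nitrogen is drawn as `N#CC[N:5]=[N+:4]=[N-:2].c1ccc(CC[C:8]#[CH:3])cc1>>N#CC[n:5]1[n:4][n:2][cH:3][c:8]1CCc1ccccc1`. Here N5-C8 and N2-C3 form, and the product `N#CCn1nncc1CCc1ccccc1` carries its two side chains on neighbouring ring atoms. The path named substituted carbon at terminal nitrogen is drawn as `N#CC[N:5]=[N+:4]=[N-:2].c1ccc(CC[C:8]#[CH:3])cc1>>N#CC[n:5]1[n:4][n:2][c:8](CCc2ccccc2)[cH:3]1`. Here N5-C3 and N2-C8 form, and in the product `N#CC[n:5]1[cH:3][c:8](CCc2ccccc2)[n:2][n:4]1` the ring atom C3, with its hydrogen, stands between N5 and C8.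

For what comes next, the charges are IAO charges and the bond orders are of Wiberg's kind, in the IAO basis, at B3LYP-D3(BJ)/def2-SVP. Three questions are open. How far have the new bonds come at each transition state? How high is each barrier, and what separates the two? And how do the charges on the reacting atoms compare between the two saddle points?

Start with the saddle point of the path that joins the two substituted atoms. There, N5-C8 at the transition state of the substituted carbon at substituted nitrogen path, 2.29 Å, is longer than N2-C3, 2.07 Å. Turning to the rival pairing, N5-C3 at the transition state of the substituted carbon at terminal nitrogen path, 2.20 Å, and N2-C8, 2.18 Å, are about the same, and at the transition state of the substituted carbon at terminal nitrogen path, N5-C3 and N2-C8 are about equally far along. Where along each path does the saddle point lie? The transition state is early in both paths.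

Now the energies: energies are given in electronic energy at ωB97M-V/def2-TZVP//B3LYP-D3(BJ)/def2-SVP in the gas phase and a barrier is counted from the separated molecules, unless something else is named. Both paths begin from the same two molecules, and their barriers can be set side by side. Going from the substituted carbon at terminal nitrogen path to the substituted carbon at substituted nitrogen path lowers the barrier in electronic energy above the separated molecules at ωB97M-V/def2-TZVP//B3LYP-D3(BJ)/def2-SVP in the gas phase by 1.1 kcal/mol, from 17.5 kcal/mol to 16.4 kcal/mol. On these barriers, the substituted carbon at substituted nitrogen path is favoured over the substituted carbon at terminal nitrogen path, of the paths computed.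

What do the two saddle points show in their charges? Take the ends of the nitrogen chain one at a time. At N5, the charge on N5 at the transition state of the substituted carbon at terminal nitrogen path, -0.22 e, and that at the transition state of the substituted carbon at substituted nitrogen path, -0.23 e, are about the same. At N2, the charge on N2 at the transition state of the substituted carbon at terminal nitrogen path, -0.12 e, is more positive than that at the transition state of the substituted carbon at substituted nitrogen path, -0.15 e. The two carbons come next. They carry 0.01 e on C8 at the transition state of the substituted carbon at substituted nitrogen path and -0.22 e on C3. On the rival path they carry -0.03 e on C8 at the transition state of the substituted carbon at terminal nitrogen path and -0.20 e on C3.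

The two ring products can be compared as well, each with its own placing of the side chains. The reaction energy in electronic energy between the separate, relaxed molecules of the two sides at ωB97M-V/def2-TZVP//B3LYP-D3(BJ)/def2-SVP in the gas phase on the substituted carbon at terminal nitrogen path, -75.9 kcal/mol, is higher than that on the substituted carbon at substituted nitrogen path, -78.6 kcal/mol. The method that optimised the structures has barriers of its own: the barrier in electronic energy above the separated molecules at B3LYP-D3(BJ)/def2-SVP in the gas phase on the substituted carbon at substituted nitrogen path, 9.4 kcal/mol, is lower than that on the substituted carbon at terminal nitrogen path, 11.0 kcal/mol.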